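`O=CC1(C=O)CC[C:2](=[O+:4][O-:3])CC1`

Two ring methylene groups flank C2, and beyond the ring C2 carries O4, which bears a formal positive charge and is bonded in turn to the terminal O3, which bears a formal negative charge: `O=CC1(C=O)CC[C:2](=[O+:4][O-:3])CC1>>O=CC1(C=O)CC[C:2]2(CC1)[O:4][O:3]2`. As drawn, from left to right, this step is a closure of a carbonyl oxide to a dioxirane. The reactant is a six-membered carbocycle in which C2 stands opposite a quaternary ring carbon carrying two formyl groups, and C2 itself carries no hydrogen. C2 is joined to O4 by a double bond, and O4 is joined to O3 by a single bond, which makes the three reacting atoms an open chain. The new bond C2-O3 forms between the terminal oxygen and the ring carbon, and C2-O4 drops to a single bond. The product holds a new three-membered ring of C2, O3 and O4, spiro-fused to the carbocycle at C2, which now bears two oxygens and two ring carbons, while O3 and O4 are neutral, each with two single bonds. Both barriers count from the reactant at its lowest located minimum, at B3LYP-D3(BJ)/def2-SVP in the gas phase, with geometries and harmonic frequencies of that level; in this class one molecule passes through the saddle point. Vibrations keep half a quantum each even at absolute zero: the zero-point energy; its change on the way to the saddle point goes into the barrier. This step's barrier is 23.6 kcal/mol in electronic energy and 22.7 kcal/mol with zero-point energy: a correction of -0.9 kcal/mol. With 32 of the class's steps counted the median correction is -0.9 kcal/mol; four in five range from -1.4 kcal/mol to -0.7 kcal/mol; the step told here lies inside that range. With only the electronic barrier of a further step in hand: take off 0.9 kcal/mol, keep 0.5 kcal/mol as margin; at least four of five counted steps lay inside. Checked on this step itself: 22.7 kcal/mol from the rule, 22.7 kcal/mol from the calculation, a distance of 0.0 kcal/mol, inside the margin.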